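`c1[cH:6][c:9](-[c:2]2[n:4]n([n:12][c:3]2-[c:10]2[cH:8]cc(cc2Cl)Cl)CC(=O)[NH:7]C2CCCCC2)[c:11]([Cl:5])cc1Cl`

Start with the groups beside C9-C2 in this drawing: `c1[cH:6][c:9](-[c:2]2[n:4]n([n:12][c:3]2-[c:10]2[cH:8]cc(cc2Cl)Cl)CC(=O)[NH:7]C2CCCCC2)[c:11]([Cl:5])cc1Cl`. Around C9-C2, C6 bears a hydrogen, C11 bears a chlorine, N4 is bare and C3 bears an aryl ring. C2 and C3 belong to a five-membered triazole ring, and a cyclohexyl amide arm hangs from the ring nitrogen between N4 and N12. You asked what it costs the ring on C2 to swing past the triazole. The motion is the passage of two linked aromatic rings through a common plane. In the flat form C11 lines up with N4, and C6 with C3. Both energies and geometries rest on OrbMol v2, which is a neural network potential.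

Before any result existed, a forecaster worked from the drawing alone and took the chlorine side first. That chlorine pointed at a bare ring nitrogen, and the five-membered ring splayed its outer angles, so the forecaster counted only a mild repulsion between the chlorine and the nitrogen lone pair. On the other side H6 pressed toward C3, but the forecaster reasoned that the neighbouring aryl ring could turn almost perpendicular and offer its face, which kept that cost mild too. Some conjugation regained in the flat form seemed to pay back part of the bill, and with the chlorine pointing away from the neighbouring ring, this looked like the easier of the two flat forms. The forecaster therefore settled on a modest barrier. For the start, the forecaster judged that the chlorine and the adjacent aryl ring held the moving ring well out of plane, while conjugation stopped it short of perpendicular. The distant amide and cyclohexyl arm seemed to play no real part.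

Now the calculation. Energies are gas-phase electronic energy, measured from the first minimum, where nothing else is named. The path passes through a saddle point 6.0 kcal/mol above the start in electronic energy. The barrier is that of one starting conformer. The guess of 4.5 kcal/mol for the barrier in electronic energy turned out 1.5 kcal/mol too low. The calculation also gives a barrier of 6.5 kcal/mol in free energy at 298 K, low modes after Grimme and a barrier of 4.2 kcal/mol in electronic energy for the way back. The second minimum sits 1.8 kcal/mol above the first in electronic energy, and in free energy at 298 K, the end minus the start is 1.3 kcal/mol. The potential mimics ωB97M-V/def2-TZVPD.

Follow the geometry along the path. At the start the angle between the two ring planes is about 55°, at the transition state 5°, at the end about 65°. The guess for the twist at the start, 50°, lay about 5° too narrow. The torsion C11-C9-C2-C3 is -175° at the transition state. At the transition state, where C11 meets N4, Cl5···N4 is down to 2.90 Å, and at the saddle point, where C6 meets C3, H6···C10 is down to 2.35 Å. C9-C2 goes from 1.47 Å through 1.48 Å in the transition structure to 1.47 Å. The angle C9-C2-C3 moves from 128° at the start to 130° at the transition state and to 128° at the end. On the amide arm, H7···N12 goes from 3.0 Å through 3.0 Å in the transition structure to 2.3 Å. C3-C10 turns as well on the way. A second flat form, C11 beside C3, was left out.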